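`CCC[C@H:8]1[CH2:6][O:2][C:5]1=O`

The bonds in question are C8-C5 and C6-O2 of the reaction as drawn, `CCC[C@H:8]1[CH2:6][O:2][C:5]1=O>>CCC[CH:8]=[CH2:6].O=[C:5]=[O:2]`. The step drawn here, read from left to right, is a loss of carbon dioxide from a beta-lactone ([2+2] cycloreversion to an alkene). The reactant is a four-membered lactone whose ring runs through C5, O2, C6 and C8. C5 is the carbonyl carbon, bonded to the ring oxygen O2 and double-bonded to an oxygen outside the ring. C6 is a methylene carbon, and C8 is a stereocentre bearing one hydrogen and a propyl chain. The right-hand side shows two molecules: a five-carbon terminal alkene and carbon dioxide. C8-C5 and C6-O2 break, and no pair of atoms that is unbonded in the reactant is bonded in the products. C8-C6 rises to a double bond, which makes C6 the methylene end of the alkene. O2-C5 rises to a double bond, and C5 becomes the carbon of carbon dioxide. In the alkene, C8 is no stereocentre. Reaction energies are differences between the separate, relaxed molecules of the two sides; the comparison is of electronic energies in the gas phase; both levels are run on one set of geometries, from B3LYP-D3(BJ)/def2-SVP. From B3LYP-D3(BJ)/def2-SVP to ωB97M-V/def2-TZVP this step's reaction energy goes from -9.8 kcal/mol to -9.5 kcal/mol; the shift is +0.3 kcal/mol. Within the class, over 172 counted steps, the shift has its median at +1.2 kcal/mol; +0.3 kcal/mol to +1.7 kcal/mol holds eight of ten; this step is among those counted and lies at the lower end of that span. For a further step of this class, its reaction energy at B3LYP-D3(BJ)/def2-SVP plus 1.2 kcal/mol stands for the one at ωB97M-V/def2-TZVP, usually to within 0.9 kcal/mol (how far that span reaches from its median); it is the shift's spread that the margin measures: how near either level comes to the true value is another matter. On this step: -9.8 kcal/mol plus 1.2 kcal/mol gives -8.6 kcal/mol, against -9.5 kcal/mol at ωB97M-V/def2-TZVP, a gap of 0.9 kcal/mol, inside the margin.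

How often such an estimate holds was counted on some computed cases of the class; for further cases it may hold less often.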